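I start with what the forecaster could see: the drawn structures and the bonds that change. It could see no number of the calculation. I put the same drawing in front of me.

`c1c(C([C@@H]2CC[C@@H](CN2)[N:9](C[C@@H](Cc2ccccc2)O)CCC[CH2:5][Br:6])c2ccccc2)cccc1>>O[C@H](Cc1ccccc1)C[N+:9]1(CCC[CH2:5]1)[C@@H]1CN[C@H](C(c2ccccc2)c2ccccc2)CC1.[Br-:6]`

The change drawn is a displacement of bromide by an amine of the same chain, which closes a ring.

I read the drawing. N9 carries three carbon groups, and one of them is a chain of four carbons. That chain carries Br6 on C5, its terminal carbon. The N9-C5 bond forms. The C5-Br6 bond breaks. The product has a new five-membered ring around a positive nitrogen, and bromide stands apart as an anion. So one neutral molecule gives a cation and an anion.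

The forecaster reasoned that this charge separation would be costly in the gas phase. It argued that nothing there would ease the developing charges. A good donor at N9 and a good leaving group should lower the cost. The forecaster thought the five-membered closure would help as well. It expected the tether to hold the backside approach a little short of linear, which should add a small penalty. The forecaster pictured a transition state with a strongly stretched bond to bromine. It expected C5-Br6 to lie well beyond its normal length. It expected N9-C5 to be fairly advanced. It guessed one value for the barrier and one for each of these two lengths.

Now I go to the calculation. Both geometries and energies come from a neural network potential, OrbMol v2. One convention now: the measure is gas-phase electronic energy, from the starting minimum.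

I want the height of the step. The step has a barrier of 23.9 kcal/mol. The blind guess of 22.0 kcal/mol for the barrier ended up 1.9 kcal/mol too low. One starting conformer lies behind the barrier.

I note the balance of the step too. Next comes a reaction energy that comes to -4.4 kcal/mol between the minima at either end, with the products together as an ion pair.

Now I look at the bonds. The Wiberg bond orders were taken from GFN2-xTB. The two changing bonds carry a bond order of 0.33 for N9-C5 in the transition structure and a bond order of 0.54 for C5-Br6.

I take the breaking bond next. The computation finds C5-Br6 of length 1.95 Å at the reactant end of the path and a C5-Br6 distance of 2.50 Å in the transition state. On that length, the forecast of 2.60 Å for C5-Br6 proved 0.10 Å too long.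

Now I take the forming bond. The optimised structures have N9-C5 at 1.54 Å at the path's product end and an N9-C5 distance of 2.04 Å at the transition state. The guess of 2.05 Å for N9-C5 was 0.01 Å too long. The potential approximates ωB97M-V in def2-TZVPD.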